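Which bonds have to be made and broken in `CC(=O)[N-:4]/[N+:9](C)=[N:3]/C.COC(=O)C[C:8]#[CH:7]>>COC(=O)C[C:8]1=[CH:7][N:3](C)[N:9](C)[N:4]1C(C)=O`? The step drawn here, read from left to right, is a 1,3-dipolar cycloaddition of an azimine to an alkyne. You need two new bonds: N3-C7 forms, N4-C8 forms, and none breaks. What are the two molecules? The azimine `C/[N:3]=[N+:9](\C)[N-:4]C(C)=O` is a chain of three nitrogens, running N4, N9, N3. N4 at one end carries the formal negative charge and an acetyl group. N9 in the middle carries the formal positive charge and a methyl group. N3 at the other end carries a methyl group of its own. The alkyne `[CH:7]#[C:8]CC(=O)OC` has a hydrogen on C7, and on C8 a methylene group that leads to a methyl ester group. Which end meets which? N3, with its methyl group, bonds to C7, the carbon with the hydrogen, and N4, with its acetyl group, bonds to C8, the carbon with the methylene group. And the multiple bonds? N3-N9 drops to a single bond, and C7-C8, a triple bond in the alkyne, is a double bond in the product. What becomes of the formal charges? The product `COC(=O)CC1=CN(C)N(C)N1C(C)=O` is drawn with none. Its ring is five-membered, made up of three nitrogens and two carbons. A solvent model enters by single points alone, on the geometries optimised in the gas phase; one level serves throughout, B3LYP-D3(BJ)/def2-SVP, and the energies are electronic; each barrier stands above the separated molecules. This step has a barrier of 5.0 kcal/mol in the gas phase and one of 8.0 kcal/mol in a conductor-like polarizable continuum model of toluene, and the shift is +3.0 kcal/mol. Taking the 406 counted steps of the class together, the median of the shifts is +2.0 kcal/mol, and +0.8 kcal/mol to +3.3 kcal/mol is the span of eight in ten; this step, itself counted, lies within that span. For a further step that belongs to this class, the estimate of the barrier in the conductor-like model of toluene is the value in the gas phase plus 2.0 kcal/mol, the margin being 1.3 kcal/mol (so far does the span reach from its median); the margin is as wide as the shift scatters in the class and says nothing of a model's accuracy; more than half of the median shift is margin here (1.3 kcal/mol of 2.0 kcal/mol): the direction carries to a further step, the size much less so. Worked through for this step, 5.0 kcal/mol plus 2.0 kcal/mol equals 7.0 kcal/mol; computed in the conductor-like model of toluene, the barrier is 8.0 kcal/mol, so that 1.0 kcal/mol lies between the two, inside the margin; with nothing added the gap would be 3.0 kcal/mol. This step's gas-phase barrier is better taken from ωB97M-V/def2-TZVP, which on the same geometries gives 13.0 kcal/mol.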